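Every bond stays where it is on both sides of this step: the rings, the methoxy group and the amide all keep their partners, and a single drawing serves for the start and the end. You asked what moves in this molecule, and here it is: `n1cccc(c1OC)-c1cn2c(nnc2C)[c:6]([cH:2]1)[NH:7][C:5]([CH:1]1CCCCC1)=[O:3]`.

What happens here is a turn around the bond from carbon to nitrogen of an N-aryl amide.

Look first at the atoms on that axis, C5-N7. The carbon end carries O3 and the cyclohexyl ring, joined through C1. The nitrogen end carries H7 and C6, and C6 belongs to the fused ring system, where a pyridine ring shares an edge with a triazole ring bearing a methyl group. One neighbour of C6 is the carbon at the ring fusion, and the other is C2, a ring carbon with its own hydrogen. Just past C2 hangs the methoxypyridine ring, well away from the amide.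

The source of both geometries and energies is OrbMol v2, which is a neural network potential.

The drawing leaves four things open. Which group faces O3 at each end of the motion? What happens to the bonds around the amide on the way up? Does N7 keep its neighbours in a plane at the top? Does the fused ring stay put while the amide turns?

Take the first question. The side of O3 is held by C6 in the starting form and by H7 in the final form. The dihedral angle O3-C5-N7-H7 is about 180° in the starting form, 59° at the top of the barrier and about 5° in the final form, and the torsion O3-C5-N7-C6 goes from about 5° in the starting form to -68° at the top of the barrier and to about 175° in the final form. At the top of the barrier both groups on N7 lean toward O3, one on each face of the carbonyl plane.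

Now the second question, read along the amide. C5-N7 is 1.37 Å in the starting form, 1.47 Å at the top of the barrier and 1.38 Å in the final form. C5-C1 measures 1.50 Å at the top of the barrier, against 1.52 Å in the starting form and 1.51 Å in the final form, and C5-O3 moves from 1.22 Å in the starting form to 1.20 Å at the top of the barrier and to 1.22 Å in the final form.

The third has its answer at the nitrogen. At the top of the barrier the angle sum at N7 comes to about 340°; it is 360° in the starting form and 359° in the final form.

For the fourth, follow the fused ring. C6-N7 turns as well on the way, and in the starting form the tilt about C6-N7, counted from flat, is about 5°, at the top of the barrier about 35°, in the final form about 60°.

That settles the shape. OrbMol v2 approximates ωB97M-V with def2-TZVPD.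

What remains is the cost of the trip.

The measure is gas-phase electronic energy, from the starting form.

The path passes through a saddle point 16.6 kcal/mol above the start.

The barrier is that of a single starting conformer.

Counted from the start, the final form is 7.9 kcal/mol higher, and the final form faces a return barrier of 8.7 kcal/mol.

Just one of the two paths over the top was followed.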